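`F[C:4]F.C[C:3](C)=[CH:7]c1ccoc1>>C[C:3]1(C)[C:4](F)(F)[C@H:7]1c1ccoc1`

`F[C:4]F.C[C:3](C)=[CH:7]C(F)(F)F>>C[C:3]1(C)[C:4](F)(F)[C@H:7]1C(F)(F)F`

Each of the two reactions drawn here, read from left to right, is an addition of a singlet carbene to an alkene (cyclopropanation).

The carbene is the same in both reactions: the 3-furyl member and the trifluoromethyl member each start from difluorocarbene, `F[C:4]F`, a single carbon, C4, that carries two fluorines and nothing else. One end of the alkene is the same as well. C3 carries two methyl groups and is double-bonded to C7, and C7 carries one hydrogen. The bond work is also shared. C4 forms two new bonds, C4-C3 and C4-C7, and C3-C7 drops to a single bond. Nothing is drawn as breaking outright.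

The one change is the other group on C7. In the 3-furyl member it is a furan ring, five ring atoms with one oxygen, joined to C7 through the ring carbon at position three. In the trifluoromethyl member it is a carbon carrying three fluorines. Either way, the group sits directly on C7, an atom that gains a bond, and its own atoms are drawn alike on both sides of the arrow.

Each product is a cyclopropane, a ring of three carbons. In that ring, C4 carries the two fluorines, C3 the two methyl groups, and C7 its hydrogen and the changed group.

The geometries come from B3LYP-D3(BJ)/def2-SVP for both levels; either member's barrier starts from the separated molecules; every barrier below is an electronic energy in the gas phase; at 1.0 kcal/mol or less a gap counts as too close to call.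

The 3-furyl member comes to a barrier of 4.3 kcal/mol at M06-2X/def2-TZVP, the trifluoromethyl member to one of 6.5 kcal/mol; the gap is 2.2 kcal/mol, and the lower barrier is the 3-furyl member's.

At ωB97M-V/def2-TZVP one finds a barrier of 6.6 kcal/mol for the 3-furyl member and of 8.8 kcal/mol for the trifluoromethyl member: the 3-furyl member has the lower one, by 2.2 kcal/mol.

With the change of level the 3-furyl member's barrier moves by +2.3 kcal/mol and the trifluoromethyl member's by +2.3 kcal/mol; the gap, the trifluoromethyl member's barrier less the 3-furyl member's, stays at +2.2 kcal/mol: no move, to the tenth.

Across 104 counted pairs of 75 reactions in this class, a barrier's move has a median size of 2.3 kcal/mol, a gap's move one of 0.1 kcal/mol, and eight of ten gaps move by no more than 0.2 kcal/mol; 74 of the pairs have a gap that is called at M06-2X/def2-TZVP: at ωB97M-V/def2-TZVP the order is kept in 69 of these, turned round in none and too close to call in 5; the count holds this pair too.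

When a further pair of the class is taken up, the estimate of the gap at ωB97M-V/def2-TZVP is the gap at M06-2X/def2-TZVP, to within 0.2 kcal/mol in eight cases of ten; against a gap's 0.1 kcal/mol, a barrier's own median move is 2.3 kcal/mol: twice as much or more; the 0.2 kcal/mol comes from the spread of the gaps' moves and holds nothing of the error of either level.

This pair's gap moves by 0.0 kcal/mol, within the 0.2 kcal/mol that eight of ten keep; and the order stands: the lower barrier is the 3-furyl member's at M06-2X/def2-TZVP and at ωB97M-V/def2-TZVP.

How often such an estimate holds was counted on some computed cases of the class; for further cases it may hold less often.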